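Which way round does `C=[N+]([O-])c1ccccc1` add across `C#COCC`, and how high is the barrier each way?

Let us begin with what is drawn. In `c1ccc([N+:7](=[CH2:8])[O-:4])cc1` the nitrogen N7 carries a phenyl group and a formal positive charge, and it is bonded to O4, which carries the formal negative charge, and to the methylene carbon C8. In `CCO[C:3]#[CH:5]` the triple bond joins C3, which bears the ethoxy group, to C5, which bears a single hydrogen. The two ends of the alkyne differ and the two ends of the nitrone differ, so the pairing can go two ways.

Each way has a name. The path called substituted carbon at oxygen is drawn as `c1ccc([N+:7](=[CH2:8])[O-:4])cc1.CCO[C:3]#[CH:5]>>CCO[C:3]1=[CH:5][CH2:8][N:7](c2ccccc2)[O:4]1`: C8-C5 forms and O4-C3 forms. The path called substituted carbon at carbon is drawn as `c1ccc([N+:7](=[CH2:8])[O-:4])cc1.CCO[C:3]#[CH:5]>>CCO[C:3]1=[CH:5][O:4][N:7](c2ccccc2)[CH2:8]1`: C8-C3 forms and O4-C5 forms. The products are `CCO[C:3]1=[CH:5][CH2:8][N:7](c2ccccc2)[O:4]1` and `CCO[C:3]1=[CH:5][O:4][N:7](c2ccccc2)[CH2:8]1`, in that order. Each holds a new ring of five atoms, and in each C8-N7 drops to a single bond and C3-C5 drops to a double bond.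

What would someone expect who sees only these structures and no number? The forecaster reasoned that O4 would be the nucleophilic end of the nitrone and C8 its electrophilic end. It reasoned that the ethoxy group would push electron density through the triple bond onto C5. The controlling interaction should be that of the filled orbital of the alkyne with the empty orbital of the nitrone. The forecaster expected the largest lobes of those orbitals to sit on C5 and C8. It argued that matching those lobes would give C8-C5 and would force O4 onto C3. The forecaster thought that the slimmer oxygen end would sit better next to the ethoxy group. The forecaster expected that the substituted carbon at oxygen path would have the lower barrier, and it guessed a figure for the gap between the two barriers.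

We need energies now: what follows is electronic energy at ωB97M-V/def2-TZVP on geometries from B3LYP-D3(BJ)/def2-SVP in the gas phase, with each barrier counted from the separated molecules, wherever nothing else is named. As to the two barriers, the blind forecast that the substituted carbon at oxygen path would have the lower barrier holds: the barrier in electronic energy above the separated molecules at ωB97M-V/def2-TZVP//B3LYP-D3(BJ)/def2-SVP in the gas phase on the substituted carbon at oxygen path, 8.0 kcal/mol, is lower than that on the substituted carbon at carbon path, 11.0 kcal/mol. The blind forecast of 3.0 kcal/mol for the gap by which the substituted carbon at oxygen path would lie below the other, both barriers taken in electronic energy above the separated molecules at ωB97M-V/def2-TZVP//B3LYP-D3(BJ)/def2-SVP in the gas phase, came out exactly right, which counts as a hit.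

In the calculation, the barrier in electronic energy above the separated molecules at ωB97M-V/def2-TZVP//B3LYP-D3(BJ)/def2-SVP in the gas phase of the substituted carbon at oxygen path lies 3.0 kcal/mol below that of the substituted carbon at carbon path. On that comparison, the substituted carbon at oxygen path is favoured over the substituted carbon at carbon path, of the paths computed. Beside these stands a second pair of barriers: the barrier in electronic energy above the separated molecules at B3LYP-D3(BJ)/def2-SVP in the gas phase on the substituted carbon at oxygen path, 1.8 kcal/mol, is lower than that on the substituted carbon at carbon path, 5.9 kcal/mol. For the finished rings, the reaction energy in electronic energy between the separate, relaxed molecules of the two sides at ωB97M-V/def2-TZVP//B3LYP-D3(BJ)/def2-SVP in the gas phase on the substituted carbon at carbon path, -57.2 kcal/mol, is higher than that on the substituted carbon at oxygen path, -64.3 kcal/mol.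

What do the two transition states look like? The bond orders are of Wiberg's kind, in the IAO basis and the charges are IAO charges, at B3LYP-D3(BJ)/def2-SVP. The transition state is early in both paths. Look at the new bonds: C8-C5 has covered 32% of the way to its product bond order at the transition state of the substituted carbon at oxygen path, and O4-C3 has covered 17% of the way to its product bond order. Across the fork, C8-C3 has covered 32% of the way to its product bond order at the transition state of the substituted carbon at carbon path, and O4-C5 has covered 22% of the way to its product bond order.

Now the methylene end of the nitrone: the charge on C8 at the transition state of the substituted carbon at oxygen path, -0.16 e, is more positive than that at the transition state of the substituted carbon at carbon path, -0.19 e. The alkyne carbons carry a charge of 0.20 e on C3 at the transition state of the substituted carbon at oxygen path and a charge of -0.33 e on C5. Their counterparts carry a charge of 0.11 e on C3 at the transition state of the substituted carbon at carbon path and a charge of -0.28 e on C5. At the oxygen end, the charge on O4 at the transition state of the substituted carbon at carbon path, -0.44 e, is more positive than that at the transition state of the substituted carbon at oxygen path, -0.52 e.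

Does the charge on O4 go along with the barrier here?

In this pair the lower barrier in electronic energy above the separated molecules at ωB97M-V/def2-TZVP//B3LYP-D3(BJ)/def2-SVP in the gas phase goes with the more negative charge on O4 at the transition state.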